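`C1CC1[N+:6](=[CH2:4])[O-:7].CO[C:9]#[CH:2]`

A cyclopropyl ring on N6 and a methoxy group on C9: those are the two groups next to the reacting atoms in `C1CC1[N+:6](=[CH2:4])[O-:7].CO[C:9]#[CH:2]>>CO[C:9]1=[CH:2][CH2:4][N:6](C2CC2)[O:7]1`. The step drawn here, read from left to right, is a 1,3-dipolar cycloaddition of a nitrone to an alkyne.

Take the nitrone, `[CH2:4]=[N+:6]([O-:7])C1CC1`, atom by atom. C4 is a methylene end, carrying two hydrogens and joined to N6 by a double bond. N6 carries the formal plus charge and the cyclopropyl ring, a three-membered ring of carbons with no label on any of them. O7 is bound to N6 alone and carries the formal minus charge. The reacting chain of this molecule therefore reads C4, N6, O7, with a carbon at one end and an oxygen at the other.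

The alkyne, `[CH:2]#[C:9]OC`, has its triple bond at the end of the molecule. C2 carries one hydrogen, and C9 carries the oxygen of the methoxy group.

Two bonds form, each joining one end of the nitrone's chain to one end of the alkyne. C4-C2 is a new carbon-carbon bond, from the methylene end to the alkyne carbon with the hydrogen. O7-C9 is a new carbon-oxygen bond, from the nitrone oxygen to the alkyne carbon with the methoxy group. C4-N6 drops to a single bond, and C2-C9 drops to a double bond.

The product, `CO[C:9]1=[CH:2][CH2:4][N:6](C2CC2)[O:7]1`, has a new five-membered ring. In it C9 bears two oxygens, C4 bears C2 beside its two hydrogens, and the formal charges on N6 and O7 are gone.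

Gas phase, electronic energies, barriers from the separated molecules; the geometries come from B3LYP-D3(BJ)/def2-SVP. 12.7 kcal/mol at M06-2X/def2-TZVP, 11.6 kcal/mol at ωB97M-V/def2-TZVP: this step's barrier moves by -1.1 kcal/mol between the two. In its class, 194 steps computed alike, the same change comes to -1.2 kcal/mol in the median and to between -1.9 kcal/mol and -0.8 kcal/mol in eight of ten: this step lies inside that span. Add the class's median to a barrier at M06-2X/def2-TZVP: in eight of ten or more of these steps the sum lay within 0.7 kcal/mol of the barrier at ωB97M-V/def2-TZVP; on a next step of the class allow for as much. On this step itself 12.7 kcal/mol with the median added gives 11.5 kcal/mol, 0.1 kcal/mol from the 11.6 kcal/mol at ωB97M-V/def2-TZVP: within that allowance.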